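Two starting molecules, one fork. The three-atom partner `[CH:2]#[N+:3][NH-:4]` meets the alkene `C[Si](C)(C)[C:9](C)=[CH2:8]`, and the pair can close a ring in two orientations. The three-atom partner has a carbon end, C2, and a nitrogen end, N4, with N3 between them. The alkene has a plain methylene end, C8, and a carbon, C9, that carries both a methyl group and a trimethylsilyl group.

On the substituted carbon at nitrogen path, C2-C8 forms and N4-C9 forms, which gives `C[Si](C)(C)[C@@:9]1(C)[NH:4][N:3]=[CH:2][CH2:8]1`. In this product the carbon with the two substituents is bonded to the ring nitrogen that bears hydrogen. On the substituted carbon at carbon path, C2-C9 forms and N4-C8 forms, which gives `C[Si](C)(C)[C@@:9]1(C)[CH:2]=[N:3][NH:4][CH2:8]1`. Here the carbon with the two substituents is bonded to the imine carbon of the ring, and the methylene group is bonded to nitrogen. Both products are rings of five atoms. In both of them the alkene bond between C8 and C9 drops to a single bond, and the triple bond between C2 and N3 drops to a double bond.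

What does a chemist planning this reaction want to know? How long are the two new bonds at each transition state? How evenly do they develop? How high is each barrier, and what separates the two products in energy?

Take the geometry to begin with. In both paths the reacting atoms form a ring of five atoms at the transition state. The optimised structure has lengths of 2.28 Å for C2-C8 and 2.56 Å for N4-C9 at the transition state of the substituted carbon at nitrogen path. The rival structure has lengths of 2.34 Å for C2-C9 and 2.37 Å for N4-C8 at the transition state of the substituted carbon at carbon path.

How far have these bonds come? A word on the yardstick: bond orders are Wiberg bond orders in the IAO basis, at B3LYP-D3(BJ)/def2-SVP. By that yardstick, the mean share of their change in bond order that the two forming bonds have made at the transition state of the substituted carbon at nitrogen path, 22%, and that at the transition state of the substituted carbon at carbon path, 24%, are about the same. As for the position along the reaction, the transition state is early in both paths.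

How evenly do the two new bonds develop within each path? In the orientation that puts the methylene end on nitrogen, C2-C9 and N4-C8 are about equally far along at the transition state of the substituted carbon at carbon path. Set side by side, the synchronicity at the transition state of the substituted carbon at carbon path, 0.98, is larger than that at the transition state of the substituted carbon at nitrogen path, 0.80.

Now the energies, and their convention comes with them: energies are given in electronic energy at ωB97M-V/def2-TZVP//B3LYP-D3(BJ)/def2-SVP in the gas phase, unless something else is named, and a barrier is counted from the separated molecules. Do the two products differ in what they give back? According to the calculation, the reaction energy in electronic energy between the separate, relaxed molecules of the two sides at ωB97M-V/def2-TZVP//B3LYP-D3(BJ)/def2-SVP in the gas phase on the substituted carbon at nitrogen path, -66.9 kcal/mol, and that on the substituted carbon at carbon path, -66.8 kcal/mol, are about the same.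

That leaves the barriers, both counted from the same pair of separated molecules. In the computed comparison, going from the substituted carbon at nitrogen path to the substituted carbon at carbon path raises the barrier in electronic energy above the separated molecules at ωB97M-V/def2-TZVP//B3LYP-D3(BJ)/def2-SVP in the gas phase by 2.2 kcal/mol, from 5.5 kcal/mol to 7.7 kcal/mol. On the verdict, the substituted carbon at nitrogen path is favoured over the substituted carbon at carbon path, of the paths computed.

How does the comparison look at the level used for the geometries themselves? There, the barrier in electronic energy above the separated molecules at B3LYP-D3(BJ)/def2-SVP in the gas phase on the substituted carbon at nitrogen path, 1.3 kcal/mol, is lower than that on the substituted carbon at carbon path, 4.2 kcal/mol.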